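The bonds that have to be made and broken stand in this step: `O=[N+]([O-])/[CH:3]=[CH:5]/[CH:6]=[CH2:8].C/[CH:9]=[CH:7]/C=O>>C[C@H:9]1[CH2:8][CH:6]=[CH:5][C@@H:3]([N+](=O)[O-])[C@@H:7]1C=O`. We make two of them, C8-C9 and C3-C7. The rest is a change of order: C9-C7 drops to a single bond, C8-C6 drops to a single bond and C5-C3 drops to a single bond, while C6-C5 rises to a double bond. As drawn, from left to right, this step is a Diels-Alder reaction.

Let us read the partners off the board. C3 carries the nitro group, C7 carries the formyl group, C9 carries a methyl group, and C8 is a methylene end. The product is a ring of six carbons, running through C9, C8, C6, C5, C3 and C7.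

We have a saddle point for this step, optimised at B3LYP-D3(BJ)/def2-SVP in gas phase, and the minima on both sides come from the same optimisation level. At that saddle point the reacting atoms form a ring of six atoms; the shape is exo, with formyl as the reference group, and s-cis. Every other level on our board is a single point on those geometries.

What do we want to know? How high is the barrier at the level of the geometries, what is the energy of the whole step, and how far, and in which direction, does each other level shift that barrier?

We need one convention up here: unless something else is named, an energy here is an electronic energy at B3LYP-D3(BJ)/def2-SVP in the gas phase and a barrier is counted from the separated molecules.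

The saddle point carries a barrier of 11.7 kcal/mol at B3LYP-D3(BJ)/def2-SVP in the gas phase, in electronic energy, above the separated molecules. The closed ring comes with a reaction energy of -40.9 kcal/mol at B3LYP-D3(BJ)/def2-SVP in the gas phase, in electronic energy, between the separate, relaxed molecules of the two sides.

Now we change the basis set and write up B3LYP-D3(BJ)/6-31G(d). Here the step has a barrier of 11.6 kcal/mol at B3LYP-D3(BJ)/6-31G(d)//B3LYP-D3(BJ)/def2-SVP in the gas phase, in electronic energy, above the separated molecules, beside a reaction energy of -39.7 kcal/mol at B3LYP-D3(BJ)/6-31G(d)//B3LYP-D3(BJ)/def2-SVP in the gas phase, in electronic energy, between the separate, relaxed molecules of the two sides. With B3LYP-D3(BJ)/def2-SVP as the reference, B3LYP-D3(BJ)/6-31G(d)//B3LYP-D3(BJ)/def2-SVP moves the barrier, counted from the separated molecules, by no more than 0.1 kcal/mol, in electronic energy in the gas phase: the two values count as about the same.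

Next we take a new functional, with PBE0-D3(BJ)/def2-SVP on the board and PBE0-D3(BJ)/def2-TZVP beside it, one basis set after the other. The step on the left-hand entry has a barrier of 10.0 kcal/mol at PBE0-D3(BJ)/def2-SVP//B3LYP-D3(BJ)/def2-SVP in the gas phase, in electronic energy, above the separated molecules, along with a reaction energy of -50.8 kcal/mol at PBE0-D3(BJ)/def2-SVP//B3LYP-D3(BJ)/def2-SVP in the gas phase, in electronic energy, between the separate, relaxed molecules of the two sides. With B3LYP-D3(BJ)/def2-SVP as the reference, PBE0-D3(BJ)/def2-SVP//B3LYP-D3(BJ)/def2-SVP gives a barrier, counted from the separated molecules, that is 1.7 kcal/mol lower, in electronic energy in the gas phase. The right-hand entry holds a barrier of 13.8 kcal/mol at PBE0-D3(BJ)/def2-TZVP//B3LYP-D3(BJ)/def2-SVP in the gas phase, in electronic energy, above the separated molecules, along with a reaction energy of -43.2 kcal/mol at PBE0-D3(BJ)/def2-TZVP//B3LYP-D3(BJ)/def2-SVP in the gas phase, in electronic energy, between the separate, relaxed molecules of the two sides. With B3LYP-D3(BJ)/def2-SVP as the reference, PBE0-D3(BJ)/def2-TZVP//B3LYP-D3(BJ)/def2-SVP gives a barrier, counted from the separated molecules, that is 2.1 kcal/mol higher, in electronic energy in the gas phase.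

Two entries remain, ωB97X-D/def2-SVP and ωB97M-V/def2-TZVP, and we take them in that order. For the first we write a barrier of 15.5 kcal/mol at ωB97X-D/def2-SVP//B3LYP-D3(BJ)/def2-SVP in the gas phase, in electronic energy, above the separated molecules, and next to it a reaction energy of -49.4 kcal/mol at ωB97X-D/def2-SVP//B3LYP-D3(BJ)/def2-SVP in the gas phase, in electronic energy, between the separate, relaxed molecules of the two sides. With B3LYP-D3(BJ)/def2-SVP as the reference, ωB97X-D/def2-SVP//B3LYP-D3(BJ)/def2-SVP gives a barrier, counted from the separated molecules, that is 3.8 kcal/mol higher, in electronic energy in the gas phase. For the second we write a barrier of 18.9 kcal/mol at ωB97M-V/def2-TZVP//B3LYP-D3(BJ)/def2-SVP in the gas phase, in electronic energy, above the separated molecules, and next to it a reaction energy of -43.3 kcal/mol at ωB97M-V/def2-TZVP//B3LYP-D3(BJ)/def2-SVP in the gas phase, in electronic energy, between the separate, relaxed molecules of the two sides. With B3LYP-D3(BJ)/def2-SVP as the reference, ωB97M-V/def2-TZVP//B3LYP-D3(BJ)/def2-SVP gives a barrier, counted from the separated molecules, that is 7.2 kcal/mol higher, in electronic energy in the gas phase.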